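How high is the barrier of `COC(=O)[N-:4][N+:7](C)=[CH2:5].C[CH:1]=[CH2:2]>>COC(=O)[N:4]1[N:7](C)[CH2:5][C@@H:1](C)[CH2:2]1`, and what happens at the labelled atoms on the way?

As drawn, from left to right, this step is a 1,3-dipolar cycloaddition of an azomethine imine to an alkene.

Two bonds have to be made: C5-C1 and N4-C2. In the same step, C5-N7 drops to a single bond and C1-C2 drops to a single bond. Start with the azomethine imine, `[CH2:5]=[N+:7](C)[N-:4]C(=O)OC`. Its three-atom unit runs from C5 through N7 to N4. C5 is a methylene end, doubly bonded to N7. N7 carries the formal positive charge and a methyl group. N4 carries the formal negative charge and a methyl ester group, attached through the carbonyl carbon. The alkene, `[CH2:2]=[CH:1]C`, is propene. C1 is its inner carbon, with a methyl group and one hydrogen; C2 is its methylene end. C5-C1 forms at the methyl-bearing carbon, and N4-C2 forms at the methylene end of the alkene. The product, `COC(=O)[N:4]1[CH2:2][C@H:1](C)[CH2:5][N:7]1C`, holds a new five-membered ring of N4, N7, C5, C1 and C2, and both formal charges are gone. N4 now bears C2 beside the ester group, C2 and C5 are ring methylene groups, and C1 is a stereocentre with bonds to C5, C2, its methyl group and its hydrogen.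

B3LYP-D3(BJ)/def2-SVP for energies, geometries and harmonic frequencies alike, ideal gases at 298.15 K and 1 atm each; in this class two molecules meet at the saddle point, and barriers count from the separated molecules. Three terms lead from the electronic barrier to the free energy of activation: zero-point energy, thermal enthalpy, and minus the temperature times the entropy, each as a change. In free energy the barrier of this step reads 17.4 kcal/mol, in electronic energy 3.0 kcal/mol: they differ by the correction, +14.4 kcal/mol. The entropy term alone comes to +13.4 kcal/mol: at the saddle point two molecules move as one unit, and free motion has turned into vibration. Four in five of 101 counted steps of the class show a correction from +13.8 kcal/mol to +15.4 kcal/mol, median +14.6 kcal/mol; this step's correction lies inside that range. On a further step of the class add 14.6 kcal/mol to the electronic barrier and keep a margin of 0.8 kcal/mol: that held in at least four of five counted steps. For this step the sum is 17.6 kcal/mol, the computed barrier 17.4 kcal/mol: a gap of 0.2 kcal/mol, inside the margin.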